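Bonds to account for in `C[C:9](=[O:4])[N-:6][N+:3]#[C:7]C(F)F>>C[c:9]1[o:4][c:7](C(F)F)[n:3][n:6]1`: C7-O4 has to be made. The step drawn here, read from left to right, is a ring closure of an N-acyl nitrile imine to a 1,3,4-oxadiazole. On the breaking side the drawing shows nothing: every bond on the left is still there on the right, in some order. Every atom on the left also reappears on the right, so this is one molecule rearranging within itself, with no partner and no leaving group.

Reading the left side atom by atom, the chain runs from C9 through N6 and N3 to C7. C9 carries a methyl group and a double bond to O4. N6 has the formal minus charge, N3 the formal plus charge, and N3 is joined to C7 by a triple bond. C7 carries the difluoromethyl group. So the chain has O4 at one end and C7 at the other, and the new bond joins those two.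

The right side is a five-membered ring, with two nitrogens side by side and an oxygen between the two ring carbons, and it has no formal charges. N3 and N6 are neighbours on both sides. C9-O4 is drawn double on the left, N6-C9 single and C7-N3 triple, and on the right each of these stands in the ring.

What stays open is the height of the climb and where on the path its top stands. For the numbers from here on, unless something else is named, an energy here is an electronic energy at B3LYP-D3(BJ)/def2-SVP in the gas phase, and a barrier is counted from the minimum at the reactant end of the path. Also, bond orders are Wiberg bond orders in the IAO basis.

The atoms to watch are O4 and C7, at the two ends of the chain. 2% into the stretch of the path in which the bonds change, the electronic energy at B3LYP-D3(BJ)/def2-SVP in the gas phase stands at 6.5 kcal/mol above the minimum at the reactant end of the path; C7-O4 is 2.55 Å long (bond order 0.11).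

Where does the transition state lie? The transition state lies at 24% of the stretch of the path in which the bonds change.

How high is the barrier there? The path shows a barrier in electronic energy above the minimum at the reactant end of the path at B3LYP-D3(BJ)/def2-SVP in the gas phase that comes to 7.5 kcal/mol. Right beside it stands a barrier in electronic energy above the minimum at the reactant end of the path at ωB97M-V/def2-TZVP//B3LYP-D3(BJ)/def2-SVP in the gas phase that comes to 5.1 kcal/mol.

How far has the bond change come at that point? Judged by how far the bond change has come at the transition state, 15% (under 40% early, over 60% late), the transition state is early; the per cent of the stretch says where it lies on the way, which is another measure. The path has a single stage.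

The new bond is the one to keep reading from here. Where is C7-O4 half changed? C7-O4 is half changed at 60% of the stretch of the path in which the bonds change.

Back to C7-O4, with O4 and C7 as the atoms to read. 75% into the stretch of the path in which the bonds change, the electronic energy at B3LYP-D3(BJ)/def2-SVP in the gas phase stands at 7.8 kcal/mol below the minimum at the reactant end of the path; C7-O4 is 1.72 Å long (bond order 0.76). At 75% of that stretch the path is not yet at its end: the energy there lies 26.7 kcal/mol above the minimum at the product end of the path. The calculation gives a -34.5 kcal/mol reaction energy in electronic energy between the minima at the two ends of the path at B3LYP-D3(BJ)/def2-SVP in the gas phase. This step's reaction energy is better taken from ωB97M-V/def2-TZVP, which on the same geometries gives -44.7 kcal/mol.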